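What could the forecaster see? It had the structures, the bonds that change, the level, the medium and the question, and it had no number from the calculation. We put the same drawing on the board: `CO/[C:9]([CH:1]=[CH2:8])=[CH:7]\CCC/[CH:3]=[CH:6]/C(F)(F)F>>CO[C:9]1=[CH:1][CH2:8][C@H:6](C(F)(F)F)[C@H:3]2CCC[C@H:7]12`. As drawn, from left to right, this step is an intramolecular Diels-Alder reaction.

Let us read the drawing first. The chain of C8, C1, C9 and C7 carries a methoxy group on C9. The double bond between C3 and C6 carries a trifluoromethyl group on C6. Three methylene carbons tie C7 to C3. Two bonds form, C8-C6 and C7-C3. C1-C9 rises to a double bond, while C8-C1, C9-C7 and C6-C3 each drop to a single bond. The product has a five-membered ring fused to a six-membered ring, and the methoxy group stays on the remaining double bond. The ring fusion at the saddle point we are studying is trans.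

The forecaster reasoned that the methoxy oxygen pushed electron density onto C7 and that the trifluoromethyl group left C3 the most electrophilic site. It reasoned that these two sites and the short tether both favoured C7-C3 and expected that bond to be the tight contact at the transition state. C8-C6 should stay long, joining the less polarised diene terminus to the carbon bearing the trifluoromethyl group. It reasoned that the donor-acceptor pairing and the intramolecular link would ease the barrier, while the geometry demanded of the tether and the lost conformational freedom would cost free energy. It judged that one advanced bond, one long bond and a strongly exothermic reaction would put the transition state centrally between reactant and product.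

Now we turn to the calculation. Before any energy enters we fix the convention: barriers are counted from the minimum at the reactant end of the path; unless something else is named they are given in free energy (harmonic, 1 atm), in the gas phase, at ωB97M-V/def2-TZVP//B3LYP-D3(BJ)/def2-SVP. The path runs in one stage, through a saddle point with a single imaginary frequency of 405i cm-1. The climb to that saddle point comes out as a barrier of 25.7 kcal/mol in free energy (harmonic, 1 atm) above the minimum at the reactant end of the path at ωB97M-V/def2-TZVP//B3LYP-D3(BJ)/def2-SVP in the gas phase. The blind forecast of 26.0 kcal/mol for the barrier in free energy (harmonic, 1 atm) above the minimum at the reactant end of the path at ωB97M-V/def2-TZVP//B3LYP-D3(BJ)/def2-SVP in the gas phase lies 0.3 kcal/mol over the calculated value and counts as a hit. Beyond it the step ends with a reaction energy of -37.0 kcal/mol in free energy (harmonic, 1 atm) between the minima at the two ends of the path at ωB97M-V/def2-TZVP//B3LYP-D3(BJ)/def2-SVP in the gas phase.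

Next we look at the geometry of the saddle point. The optimised structure has a C7-C3 distance of 2.19 Å at the transition state. The forecast of 2.15 Å for C7-C3 is 0.04 Å shorter than the calculated value and counts as a hit. For the other new bond the calculation has a C8-C6 distance of 2.37 Å. The forecast of 2.60 Å for C8-C6 is 0.23 Å longer than the calculated value. The closed bonds reach a C7-C3 distance of 1.53 Å at the product end of the path and a C8-C6 distance of 1.54 Å.

How far have the bonds come at the saddle point? Bond orders are Wiberg bond orders in the IAO basis and charges are IAO charges, at B3LYP-D3(BJ)/def2-SVP. The two new bonds appear as C7-C3 with a bond order of 0.36 at the transition state and C8-C6 with a bond order of 0.30. Along the chain from C8 to C7 we have C8-C1 with a bond order of 1.57, C1-C9 with a bond order of 1.28 and C9-C7 with a bond order of 1.40. Between the two carbons of the tethered double bond we have C6-C3 with a bond order of 1.49. The two forming bonds have made 33% of their change in bond order on average, with a synchronicity of 0.90 at the transition state. As for where the saddle point sits on the path, the blind forecast that the transition state would be central does not hold: the saddle point is early.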